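`[Pd:5]([Cl:2])(<-[C:4]1N(c2c(C)cc(cc2C)C)CCN1c1c(C)cc(C)cc1C)[C@@H:6](C(=O)OC)[CH2:3]c1sc2c(c1)NC(N[C@@H](C)C(C)C)=NS2(=O)=O>>[PdH:5]<-1([Cl:2])(<-[C:4]2N(CCN2c2c(C)cc(C)cc2C)c2c(cc(C)cc2C)C)<-[CH:6](=[CH:3]1c1sc2c(c1)NC(N[C@@H](C)C(C)C)=NS2(=O)=O)C(OC)=O`

How much does this step cost, you asked? Walk in from the far end of the chain. A branched alkylamino group sits on a ring carrying a sulfonyl group, that ring is fused to a thiophene, the thiophene holds C3, C3 is bonded to C6 with its methyl ester, and C6 is bonded to Pd5. What happens here is a beta-hydride elimination at palladium. The ligands on Pd5 at the start include a dimesityl imidazolidinylidene carbene and chloride. The source of the energies and structures is the neural network potential OrbMol v2. Though it is not drawn, at the start H3 and C3 are already held by Pd5, an agostic contact. As drawn, Pd5-H3 forms, and C3-H3 breaks; C3 joins Pd5 as part of the bound alkene.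

The forecaster, given a note on the starting form, the drawing and the kind of step and no number, reasoned that the C3-H3 bond already filled the vacant site on the metal, so most of the usual cost of elimination had been paid and the barrier should be small. It judged that the strong carbene donor opposite C6 weakened the metal-alkyl bond and left the metal rich enough to accept the hydrogen, while chloride opposite the agostic hydrogen suited a developing hydride. It thought the ester on C6 made the alkene a good acceptor of electrons from the metal and the heteroaryl group on C3 helped the forming double bond, though the mesityl groups limited how tightly the alkene could hold. It still reckoned that trading a carbon-hydrogen bond and a metal-alkyl bond for a hydride and a bound alkene cost a little, which made the step mildly uphill. From an uphill step it concluded that the saddle point lay late, with Pd5-H3 almost a finished hydride and C3-H3 well stretched.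

Now the calculation, starting with the hydrogen. Pd5-H3 is 1.56 Å in the transition structure and 1.53 Å in the product form. The guess for Pd5-H3 at the saddle point, 1.60 Å, proved 0.04 Å too long. C3-H3 is 1.24 Å in the reactant form and 1.62 Å at the transition state. On C3-H3 in the transition state the forecaster offered 1.52 Å, which is 0.10 Å too short. Around the metal, the other contacts read as follows. In the reactant form Pd5-C3 is 2.24 Å, at the transition state 2.19 Å. Pd5-C6 comes to 2.13 Å in the transition structure, against 2.05 Å in the reactant form and 2.24 Å in the product form. Pd5-Cl2 measures 2.37 Å in the transition structure, against 2.31 Å in the reactant form and 2.43 Å in the product form. Pd5-C4 moves from 2.04 Å in the reactant form to 2.02 Å at the saddle and to 1.99 Å in the product form. The carbon frame moves along with them. In the reactant form C6-C3 is 1.48 Å, at the saddle point 1.42 Å, in the product form 1.37 Å. The bound alkene ends with its two groups on opposite sides of the double bond. On Pd5, C6 lies opposite C4 at the start and the former H3 opposite Cl2 at the end; forms with the ligands rearranged were not computed.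

Then the energies. OrbMol v2 approximates ωB97M-V/def2-TZVPD; a small network taught at that level on like steps corrected its electronic energies. The electronic energies contain no zero-point energy, and a hydrogen moves in this step. The zero is the starting form, with gas-phase electronic energy. The computation yields a barrier of 1.6 kcal/mol. The path was traced from one initial conformer. The forecast of 7.0 kcal/mol for the barrier proved 5.4 kcal/mol too high. The second minimum sits 6.6 kcal/mol below the first. On end minus start the forecaster named 4.0 kcal/mol, which is 10.6 kcal/mol too high. One barrier of the step, forward or back, lies near the method's error. This is a single step of the cycle, from a complex taken as formed.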